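What happens to the bonds in the step `[CH:8]#[N+:1][O-:5].CO[C:4]1=[CH:6]CCCC1>>CO[C@:4]12CCCC[C@H:6]1[CH:8]=[N:1][O:5]2`, and how high is its barrier?

The bonds change in a ring of five reacting atoms at the saddle point, running C8, N1, O5, C4, C6 and back to C8. The step drawn here, read from left to right, is a 1,3-dipolar cycloaddition of a nitrile oxide to an alkene.

The nitrile oxide `[CH:8]#[N+:1][O-:5]` is a chain of three heavy atoms. C8 carries one hydrogen and a triple bond to N1. N1 bears the formal positive charge and a single bond to O5, and O5 bears the formal negative charge. The alkene `CO[C:4]1=[CH:6]CCCC1` is a six-membered carbon ring with one double bond, between C4 and C6. C4 bears a methoxy group and one ring methylene; C6 bears one hydrogen and another ring methylene; two further methylene groups complete the ring.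

Two bonds form. C8-C6 joins the carbon of the nitrile oxide to the hydrogen-bearing carbon of the alkene. O5-C4 joins the oxygen of the nitrile oxide to the alkene carbon that carries the methoxy group. C8-N1 drops to a double bond, and C6-C4 drops to a single bond. N1-O5 is drawn as a single bond on both sides of the reaction.

The product `CO[C@:4]12CCCC[C@H:6]1[CH:8]=[N:1][O:5]2` has no formal charges as drawn, and its new ring of C4, C6, C8, N1 and O5 shares C6-C4 with the six-membered carbon ring. C4 now bears the methoxy group and O5 and has no hydrogen, C6 bears one hydrogen and C8, and C8 keeps its hydrogen. C4 and C6 are both drawn with a defined configuration.

Counted from the separated molecules; in this class two molecules meet at the saddle point; all at B3LYP-D3(BJ)/def2-SVP, geometries and harmonic frequencies too, as ideal gases at 298.15 K and 1 atm each. Added here are the changes in zero-point energy and thermal enthalpy and the entropy term, which is minus the temperature times the change in entropy. This reaction's barrier: 10.9 kcal/mol in electronic energy, 22.9 kcal/mol in free energy; the correction is +12.0 kcal/mol. The entropy term alone comes to +11.6 kcal/mol: at the saddle point two molecules move as one unit, and free motion has turned into vibration. 1,460 reactions counted for the class: a median correction of +13.2 kcal/mol, four in five between +11.6 kcal/mol and +14.5 kcal/mol; here it lies inside that range. Among these reactions a correction of +13.2 kcal/mol brought the electronic barrier to the one in free energy, within a margin of 1.6 kcal/mol, in at least four cases in five. 10.9 kcal/mol plus 13.2 kcal/mol makes 24.1 kcal/mol; computed: 22.9 kcal/mol; the gap, 1.2 kcal/mol, lies inside the margin.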